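What did the forecaster have to go on? I start there. It saw the two drawn molecules, the product, the list of bonds that change, and the question. It saw no energy, no length, no bond order. I put myself in the same seat and read the structures.

Partner A is `[NH2+]=[C-:2][N:6]=[O:8]`, which bears C2, N6 and O8, and partner B is `C#[CH:7]`, which bears H7 and C7. The labelled reaction is `C#[CH:7].[NH2+]=[C-:2][N:6]=[O:8]>>C#[C:7][O:8]/[N:6]=[CH:2]/N`. In partner A, C2 carries a formal negative charge and sits between a positively charged nitrogen and N6. N6 is double-bonded to O8 as drawn. Partner B is a plain alkyne with H7 on C7. The product is `C#[C:7][O:8]/[N:6]=[CH:2]/N`. I read the changes off the drawings. C2-H7 forms. O8-C7 forms. C7-H7 breaks. I walk round the reacting atoms: C7, H7, C2, N6, O8. That is a ring of five atoms at the transition state. The hydrogen goes one way round, the oxygen closes the other side.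

Now the forecast, briefly. The forecaster reasoned that the amino group makes C2 a strong nucleophile and a base toward H7. It reasoned that the same push makes O8 anionic in character, so that O8 could capture C7. The forecaster thought the alkyne hydrogen acidic enough for a proton-like shift to open the event. On those two counts it expected the climb from the complex to be easy. The forecaster argued that the strength of the alkyne's bond to hydrogen would keep the barrier from vanishing. For the geometry, it expected C7-H7 to be clearly stretched at the saddle point. It expected O8-C7 to be still long there, since the oxygen should lock on only once C7 had carbanion character. The forecaster concluded that an advanced hydrogen shift and an incomplete oxygen-carbon bond would put the transition state in the middle between reactant and product.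

That is the forecast. I turn to the calculation and take geometry before energy.

I begin with the breaking bond. The alkyne starts with a C7-H7 distance of 1.08 Å at the reactant end of the path. At the saddle point the optimised structure has a C7-H7 distance of 1.18 Å at the transition state. On this stretch, the forecast of 1.28 Å for C7-H7 was 0.10 Å too long, which counts as a hit.

Next the oxygen. How close has it come to C7? The computed geometry shows an O8-C7 distance of 1.70 Å. For reference, the path ends with an O8-C7 distance of 1.29 Å at the product end of the path. The blind forecast of 2.05 Å for O8-C7 at the transition state was 0.35 Å too long.

The third contact is the one that receives the hydrogen. I find a C2-H7 distance of 1.67 Å, and the finished bond appears as a C2-H7 distance of 1.10 Å at the product end of the path.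

Lengths are one measure. Bond orders are another, and I need a convention for them: the charges are IAO charges and the bond orders are of Wiberg's kind, in the IAO basis, at B3LYP-D3(BJ)/def2-SVP. I go bond by bond. C7-H7 has made 23% of its change in bond order at the transition state. C2-H7 has made 24% of its change in bond order. For this pair, C2-H7 and C7-H7 are about equally far along at the transition state. Then the oxygen-carbon contact: O8-C7 has made 45% of its change in bond order at the transition state. By these bond orders O8-C7 is ahead, so the forecast that the hydrogen shift would lead does not hold. One figure for all three: on average the three forming and breaking bonds stand at 31% of their change in bond order. As for the course of the path, along the path the bonds change in one stage. Where the saddle point lies between the two ends: the blind forecast that the transition state would be central does not hold: this is an early transition state.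

Now the energies. I fix the convention once: energies are given in electronic energy at M06-2X/def2-TZVP//B3LYP-D3(BJ)/def2-SVP in the gas phase, unless something else is named, and a barrier is counted from the complex of the two partners.

What does it cost to bend the two molecules into this five-atom ring? I split the climb into parts. The 27.6 kcal/mol of electronic energy to distort partner A, the 12.2 kcal/mol of electronic energy to distort partner B and the electronic interaction energy of -8.6 kcal/mol between them add up to the barrier of 31.2 kcal/mol in electronic energy above the separated molecules at B3LYP-D3(BJ)/def2-SVP in the gas phase. Side by side, the electronic distortion energy of partner B at B3LYP-D3(BJ)/def2-SVP in the gas phase, 12.2 kcal/mol, is smaller than that of partner A, 27.6 kcal/mol.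

What does the step return at its end? The calculation finds a reaction energy of -22.9 kcal/mol in electronic energy between the minima at the two ends of the path at M06-2X/def2-TZVP//B3LYP-D3(BJ)/def2-SVP in the gas phase.

Then the number that was asked for. How high is the climb from the complex? The path passes over a barrier in electronic energy above the complex of the two partners at M06-2X/def2-TZVP//B3LYP-D3(BJ)/def2-SVP in the gas phase that comes to 45.4 kcal/mol. Here the blind forecast of 12.0 kcal/mol for the barrier in electronic energy above the complex of the two partners at M06-2X/def2-TZVP//B3LYP-D3(BJ)/def2-SVP in the gas phase was 33.4 kcal/mol too low.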